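`CC(=O)O/[CH:2]=[CH:6]/[CH:4]=[CH:5]/C.N#C[C:1]#[CH:9]`

The bonds that have to be made, C5-C9 and C2-C1, can be read from the labelled reaction `CC(=O)O/[CH:2]=[CH:6]/[CH:4]=[CH:5]/C.N#C[C:1]#[CH:9]>>CC(=O)O[C@H:2]1[CH:6]=[CH:4][C@@H:5](C)[CH:9]=[C:1]1C#N`. As drawn, from left to right, this step is a Diels-Alder reaction with an alkyne as the dienophile. No bond has to be broken outright. The diene `CC(=O)O/[CH:2]=[CH:6]/[CH:4]=[CH:5]/C` is an open chain whose four-carbon backbone runs C2, C6, C4, C5, with double bonds drawn at C6-C2 and C5-C4 and a single bond at C4-C6. Both double bonds are drawn trans. At one terminus of the backbone, C2 bears an acetoxy group, attached through its oxygen, and one hydrogen. At the other terminus, C5 bears a methyl group and one hydrogen. C6 and C4 each bear one hydrogen. The alkyne `N#C[C:1]#[CH:9]` has its triple bond at C9-C1: C1 bears a cyano group and C9 bears one hydrogen. The new bond C5-C9 joins the methyl-bearing terminus of the diene to the hydrogen-bearing alkyne carbon, and the new bond C2-C1 joins the acetoxy-bearing terminus to the cyano-bearing alkyne carbon. Four further bonds change: C6-C2 and C5-C4 each drop to a single bond, C4-C6 rises to a double bond, and C9-C1, triple in the alkyne, is drawn double in the product. At the saddle point the reacting atoms form a ring of six atoms. The product `CC(=O)O[C@H:2]1[CH:6]=[CH:4][C@@H:5](C)[CH:9]=[C:1]1C#N` holds a new six-membered carbon ring. In that ring, C2 keeps the acetoxy group and C5 keeps the methyl group, each with a defined configuration as drawn, and C1 keeps the cyano group.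

Barriers from the separated molecules, in electronic energy, in the gas phase, on geometries optimised at B3LYP-D3(BJ)/def2-SVP. From B3LYP-D3(BJ)/def2-SVP to B3LYP-D3(BJ)/def2-TZVP this step's barrier goes from 8.1 kcal/mol to 11.6 kcal/mol: by +3.5 kcal/mol. Over 78 steps of the class, computed alike, that change has a median of +2.5 kcal/mol; its middle eight tenths run from +1.6 kcal/mol to +3.1 kcal/mol: this step lies over the upper end of that span. For a next step of this class computed alike: add the class's median to the barrier at B3LYP-D3(BJ)/def2-SVP and allow for 0.9 kcal/mol: so near the sum came to the barrier at B3LYP-D3(BJ)/def2-TZVP in eight of ten or more of these steps. On this step itself 8.1 kcal/mol with the median added gives 10.6 kcal/mol, 1.0 kcal/mol from the 11.6 kcal/mol at B3LYP-D3(BJ)/def2-TZVP: outside that allowance.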